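`O=C1CC[N+:2](=[CH2:7])[N-:3]1.CC(C)(C)[C:4]#[CH:6]>>CC(C)(C)[C:4]1=[CH:6][N:3]2C(=O)CC[N:2]2[CH2:7]1`

`O=C1CC[N+:2](=[CH2:7])[N-:3]1.COB(OC)[C:4]#[CH:6]>>COB(OC)[C:4]1=[CH:6][N:3]2C(=O)CC[N:2]2[CH2:7]1`

The two reactions shown share their class: either one, taken from left to right as drawn, is a 1,3-dipolar cycloaddition of an azomethine imine to an alkyne.

The same azomethine imine stands on the left-hand side of both the tert-butyl member and the dimethoxyboryl member: a five-membered ring of a carbonyl carbon, two methylene carbons, N2 and N3. N2 carries a plus charge and a double bond to the outer methylene carbon C7; N3, bonded to the carbonyl carbon, carries a minus charge. Its partner is a terminal alkyne, C4 triple-bonded to C6, with a hydrogen on C6. The right-hand side of each reaction is one neutral molecule with two five-membered rings that share the bond between N2 and N3. Two bonds are new there: C7-C4 and N3-C6. The new ring runs N2, C7, C4, C6, N3. No bond is gone outright. C7-N2 drops to a single bond, and C4-C6, triple on the left-hand side, is a double bond on the right-hand side. The one group that is changed stands on C4: in the tert-butyl member a tert-butyl group, joined through its central carbon, and in the dimethoxyboryl member a dimethoxyboryl group, joined through boron. On both sides of each reaction it sits directly on C4, an atom whose bonds change, and next to C6.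

Which member has the lower, that is the more negative, reaction energy is said only for differences above 1.0 kcal/mol; structures are not part of the comparison: reactants and products are those optimised at B3LYP-D3(BJ)/def2-SVP for both levels; only the level changes; the reaction energies stay electronic and in the gas phase; a reaction energy is, for both members, the difference between the separate, relaxed molecules of the two sides, left-hand side subtracted from right-hand side.

The tert-butyl member has a reaction energy of -52.4 kcal/mol at B3LYP/def2-SVP, the dimethoxyboryl member one of -51.8 kcal/mol; with a difference of 0.6 kcal/mol no lower member is named.

At B3LYP-D3(BJ)/def2-SVP, -60.3 kcal/mol is computed as the reaction energy of the tert-butyl member, -58.9 kcal/mol as that of the dimethoxyboryl member; the difference comes to 1.4 kcal/mol, and the lower value belongs to the tert-butyl member.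

On paper, the dimethoxyboryl member's reaction forwards and the tert-butyl member's backwards add up to an exchange, whose energy is the dimethoxyboryl member's reaction energy less the tert-butyl member's.

Between B3LYP/def2-SVP and B3LYP-D3(BJ)/def2-SVP the shifts in reaction energy are -7.9 kcal/mol for the tert-butyl member, -7.1 kcal/mol for the dimethoxyboryl member; that takes the difference from +0.6 kcal/mol to +1.4 kcal/mol: a change of 0.8 kcal/mol.

Within the class (263 counted pairs from 257 reactions), a reaction energy shifts by 7.6 kcal/mol in the median, a difference by 0.6 kcal/mol (sizes only); eight in ten differences change by 0.9 kcal/mol at most; of 214 pairs with a lower member at B3LYP/def2-SVP, that member is still the lower at B3LYP-D3(BJ)/def2-SVP in 193, the other one in none, and the call is too close in 21; the pairs counted for the class include this pair.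

On a further pair from this class, no correction is applied: the difference at B3LYP/def2-SVP is taken over at B3LYP-D3(BJ)/def2-SVP, and eight times out of ten that misses by 0.9 kcal/mol or less; the lower member stays the lower in 193 of 214 pairs that can be ranked; one reaction energy alone shifts by 7.6 kcal/mol in the median, at least double the 0.6 kcal/mol of a difference; agreement between the two settings is counted; the accuracy of either level is a separate matter.

Carried over unchanged, this pair's difference would be off by 0.8 kcal/mol, within the 0.9 kcal/mol allowed; and a ranking is possible at B3LYP-D3(BJ)/def2-SVP (the tert-butyl member lower) but not at B3LYP/def2-SVP.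

How often such an estimate holds was counted on some computed cases of the class; for further cases it may hold less often.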